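The bonds to be made and broken are read off one drawn step, `C1N[CH2:2][C:1]1(C[CH:9]=[O:7])[OH:5]>>C1N[CH2:2][CH:9]([OH:7])C[C:1]1=[O:5]`: C9-C2 and O7-H5 form, while C2-C1 and O5-H5 break. A carbon-carbon bond forms, a hydrogen-oxygen bond forms, a carbon-carbon bond breaks, a hydrogen-oxygen bond breaks, a carbon-oxygen single bond becomes a double bond and a carbon-oxygen double bond becomes a single bond: this step and the other members of its class, steps that start from one molecule, taken from two public data sets and computed anew, share this pattern of bonds. The sorting looks at the changing bonds and at which of them share an atom, at nothing beyond in the molecule; the members hold up to 10 non-hydrogen atoms. The reactant `[O:7]=[CH:9]C[C:1]1([OH:5])CN[CH2:2]1` is built on a four-membered ring of three carbons and one nitrogen. In that ring the nitrogen carries a hydrogen and stands between two methylene carbons, one of which is C2. The fourth ring member, C1, bears two substituents: the hydroxyl group made up of O5 and H5, and a methylene that links it to C9. C9 is the carbon of an aldehyde group, with a double bond to O7 and one hydrogen. C2 and C9 are three bonds apart, by way of C1 and that methylene. C1-O5 rises to a double bond, and C9-O7 drops to a single bond. At the saddle point the reacting atoms form a ring of six atoms, running through C1, C2, C9, O7, H5 and O5. The product `[O:5]=[C:1]1CN[CH2:2][CH:9]([OH:7])C1` has a new six-membered ring of five carbons and one nitrogen, in which C1 is a ketone carbon and C9 bears a hydroxyl group made up of O7 and the former H5. Both barriers are electronic energies in the gas phase, counted from the minimum at the reactant end of the path, on geometries from B3LYP-D3(BJ)/def2-SVP. This step's barrier reads 47.2 kcal/mol at B3LYP-D3(BJ)/def2-SVP and 54.2 kcal/mol at ωB97M-V/def2-TZVP, a move by +7.0 kcal/mol. Among the 178 steps of its class computed alike the median move is +4.3 kcal/mol; between +1.9 kcal/mol and +7.0 kcal/mol lie eight of ten: this step lies at the upper edge of that span. With the median of the class added, the barrier at B3LYP-D3(BJ)/def2-SVP met the one at ωB97M-V/def2-TZVP within 2.7 kcal/mol in eight of ten or more of the counted steps; the same sum and allowance serve for a next step computed alike. Taken as it is, this step's barrier at B3LYP-D3(BJ)/def2-SVP misses the one at ωB97M-V/def2-TZVP by 7.0 kcal/mol; the class's median added gives a sum of 51.5 kcal/mol, 2.7 kcal/mol away: within the allowance. This step is one of the 178 steps counted.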